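Before any energy, I look at what sits on and next to the reacting atoms in `O=C1C[C@@]2(C[C@@H:1]3[C:6](=O)[O:2][C@H:9]2[CH:5]=[CH:7]3)C(=O)O1>>O=[C:6]=[O:2].O=C1C[C@@]2(C[CH:1]=[CH:7][CH:5]=[CH:9]2)C(=O)O1`.

The step drawn here, read from left to right, is a retro-Diels-Alder loss of carbon dioxide from the bicyclic adduct of a 2-pyrone and an alkene.

C1 carries one hydrogen and is bonded to the lactone carbonyl carbon C6, to the alkene carbon C7 and to a ring methylene. C9 also carries one hydrogen, and its partners are the lactone oxygen O2, the alkene carbon C5 and a spiro carbon with no hydrogen on it. That spiro carbon is bonded to the same ring methylene, so one atom separates it from C1. Its other two partners lie in a five-membered cyclic anhydride, one a carbonyl carbon and one a second methylene.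

The reactant is a bridged bicycle. Its six-membered carbon ring is made up of C1, C7, C5, C9, the spiro carbon and the methylene, with one double bond, between C7 and C5. The lactone bridge of two atoms, C6 and O2, spans C1 and C9, and C6 also carries a carbonyl oxygen.

Two molecules stand on the product side. One is carbon dioxide, built from C6, O2 and that carbonyl oxygen. The other is a spiro compound in which the anhydride shares its spiro carbon with a cyclohexadiene.

Two bonds break, C1-C6 and C9-O2. No pair of atoms becomes newly linked on the product side. Instead, C1-C7 rises to a double bond, C5-C9 rises to a double bond and C7-C5 drops to a single bond. O2-C6 also rises to a double bond, which gives C6 two double bonds to oxygen.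

All energies are electronic energies in the gas phase; the geometries come from B3LYP-D3(BJ)/def2-SVP and stay the same at both levels; reaction energies are differences between the separate, relaxed molecules of the two sides.

At B3LYP-D3(BJ)/def2-SVP this step's reaction energy is -4.2 kcal/mol; at ωB97M-V/def2-TZVP it is -3.1 kcal/mol, a shift of +1.1 kcal/mol.

Among the 384 steps counted for this class, shifts run from +0.7 kcal/mol to +2.7 kcal/mol in eight cases of ten, with a median of +1.5 kcal/mol; this step is among those counted and lies inside that span.

On a further step of the class, the estimate of the reaction energy at ωB97M-V/def2-TZVP is the value at B3LYP-D3(BJ)/def2-SVP plus 1.5 kcal/mol, allowing 1.2 kcal/mol, as far as that span reaches from the median; the margin is on the shift between the two levels alone, not on how accurate either level is.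

Applied to this step, the rule turns -4.2 kcal/mol into -2.7 kcal/mol (plus 1.5 kcal/mol), where ωB97M-V/def2-TZVP gives -3.1 kcal/mol, a gap of 0.4 kcal/mol, inside the margin.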